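Faced with `n1c(c2c(nc1)n(cn2)[C@H]1C[C@@](O)([C:7]#[CH:4])[C@@H](CO)O1)N.C1CCCC([N:6]=[N+:3]=[N-:9])C1>>c12c(ncnc1n(cn2)[C@H]1C[C@]([c:7]2[cH:4][n:6](C3CCCCC3)[n:3][n:9]2)(O)[C@H](O1)CO)N`, the forecaster thought that both new bonds would form through a single transition state. In kind, the step is a cycloaddition of an azide to a terminal alkyne that gives the 1,4-triazole. The forecaster was shown the structures, the bonds that change, the method and the questions, but no number.

As drawn, C4 is the terminal carbon of the triple bond and bears a hydrogen. C7 is its inner carbon, joined to a ring carbon that also bears a hydroxyl group. The same sugar ring carries the purine ring system and a hydroxymethyl group at other carbons. In the cyclohexyl azide, N6, N3 and N9 stand in a row: N6 bears the cyclohexyl ring, N3 carries the formal positive charge and the terminal N9 carries the formal negative charge. In the product, C4-N6 and C7-N9 are new bonds, and C4, C7, N6, N3 and N9 make up the triazole.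

The forecaster reasoned that the triple bond had no conjugation to activate it. The forecaster judged the tertiary carbinol carbon to be mildly withdrawing through its hydroxyl group and the ring oxygen. The forecaster thought the cyclohexyl azide a plain alkyl azide and expected little polar assistance. The barrier should therefore resemble that of simple alkyl azides with terminal alkynes. The forecaster argued that bending both the azide and the alkyne would be the main cost. The forecaster reasoned that the lost association of the two partners would add to the barrier. Contacts with the hydroxyl groups or the purine ring might stabilise that association, and some of them might persist at the transition state.

The transition state should be early and nearly synchronous. The forecaster reasoned that N9 carried much of the reactive density and was unhindered. N9 should therefore have a slight edge over N6, and the forecaster expected the hindrance at C7 to work against this only in part. C7-N9 should therefore be modestly the shorter forming bond, and C4-N6 should be the longer.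

How high is the climb? The neural network potential OrbMol v2 supplied energies and geometries. The potential was built to copy ωB97M-V with def2-TZVPD. Geometries and energies both carry a correction from a small network taught on like steps at the potential's target DFT level. The zero is the two partners' complex, in gas-phase electronic energy. The calculation yields a 22.0 kcal/mol barrier. The blind guess of 23.0 kcal/mol for the barrier lies 1.0 kcal/mol over the calculated value. The energy balance of the step is an energy change of -72.1 kcal/mol from one end of the path to the other. The barrier starts from a single conformer and arrangement of the partners, and a lower one may exist.

GFN2-xTB yielded charges and Wiberg bond orders. What do the bonds look like at the saddle point? Of the bonds present in the reactants, the optimised structure shows C4-C7 with a bond order of 2.58 at the saddle, N6-N3 with a bond order of 1.50 and N3-N9 with a bond order of 2.05. The two new bonds appear as C4-N6 with a bond order of 0.26 and C7-N9 with a bond order of 0.26.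

And the distances between the reacting atoms? The triazole shows C4-N6 measuring 1.35 Å at the product end of the path and a C7-N9 distance of 1.36 Å at the product end. Against these stands a C4-N6 distance of 2.13 Å in the transition structure. The guess of 2.21 Å for C4-N6 is 0.08 Å longer than the calculated value. The other new bond has a C7-N9 separation of 2.15 Å at the saddle point. The forecast of 2.15 Å for C7-N9 is exactly the calculated value. A hydrogen bond that is not drawn joins a hydroxyl hydrogen to N9 at all three points.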